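Which bonds change in the step `CO[B:7](OC)[CH2:5]/[CH:3]=[CH:1]/Cl.FC[CH:2]=[O:4]>>CO[B:7](OC)[O:4][C@H:2](CF)[C@@H:1](Cl)[CH:3]=[CH2:5]`, and how high is its barrier?

C1-C2 and B7-O4 have to be made, and C5-B7 has to be broken. In the same step, C3-C5 rises to a double bond, while C1-C3 and O4-C2 drop to single bonds. That makes six bonds in all: two forming, one breaking and three changing order.

Now the partners as drawn. In the boron compound, B7 carries two methoxy groups and the methylene carbon C5. C5 is joined to C3, C3 is doubly bonded to C1, and C1 bears the chlorine atom. In the aldehyde, C2 is the carbonyl carbon, doubly bonded to O4, and it bears a hydrogen atom and the fluoromethyl group.

Where does each atom end up? B7 keeps both methoxy groups and exchanges C5 for O4, which leaves boron with three neighbours on both sides of the arrow, all three of them oxygen atoms in the product. C2 keeps its hydrogen atom and its fluoromethyl group, stays attached to O4 through a single bond and gains C1 as a new neighbour. The new carbon-carbon bond therefore lands on C1, the carbon that bears chlorine, at the far end of the three-carbon chain from boron. C5, the carbon that held boron, ends as the methylene end of a terminal double bond to C3. The chlorine atom stays on C1 and the fluorine atom stays on its own carbon. The product is drawn with stereocentres at C1 and C2.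

Following the labels round gives O4, B7, C5, C3, C1, C2 and back to O4, and each link of that circuit is one of the six changing bonds. At the saddle point these reacting atoms form a ring of six atoms, in a boat shape.

Energies are electronic, at B3LYP-D3(BJ)/def2-SVP; the barrier is counted from the complex of the two partners; each number in a solvent rests on single points at the gas-phase geometries and is set against the gas phase; 0.5 kcal/mol or less counts as about the same. For this step the calculation finds a barrier of 16.4 kcal/mol in the gas phase. For acetonitrile, the conductor-like model lowers the barrier by 0.1 kcal/mol; SMD lowers it by 0.3 kcal/mol: both count as about the same as in the gas phase. For toluene, the conductor-like model leaves the barrier unchanged to the tenth of a kcal/mol; SMD leaves it unchanged to the tenth of a kcal/mol: both count as about the same as in the gas phase. In the conductor-like model the barrier comes out about the same in acetonitrile and in toluene: 0.1 kcal/mol apart. Charges are IAO charges. The labelled atoms as drawn are C1, C2, C3, C5, O4 and B7, and at them C1-C2 and B7-O4 form, C5-B7 breaks, C3-C5 rises to a double bond, and C1-C3 and O4-C2 drop to single bonds. The labelled atoms bear 0.22 e less charge, whatever its sign, at the transition state than at the reactant end of the path. In every 100 steps computed alike whose labelled atoms bear over 0.10 e less charge, signs aside, at the transition state, acetonitrile in the conductor-like model lowers the barrier in 31, raises it in 32 and leaves it about the same in 37: this step belongs to the 37 with about the same barrier; in SMD acetonitrile leaves this step's barrier about the same.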